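`c1ccc([C:8]#[N+:9][S-:7])cc1.COC[C:3]#[CH:4]>>COC[c:3]1[c:8](-c2ccccc2)[n:9][s:7][cH:4]1`

`c1ccc([C:8]#[N+:9][S-:7])cc1.c1csc([C:3]#[CH:4])c1>>c1ccc(-[c:8]2[n:9][s:7][cH:4][c:3]2-c2cccs2)cc1`

The two reactions shown share their class: either one, taken from left to right as drawn, is a 1,3-dipolar cycloaddition of a nitrile sulfide to an alkyne.

One swap separates the two: the group on C3 is methoxymethyl in the methoxymethyl member and 2-thienyl in the 2-thienyl member. Left-hand side, for both: the nitrile sulfide carries a phenyl ring on C8, with C8 triple-bonded to N9 and S7 on N9; N9 has the formal plus charge, S7 the formal minus. The partner is a terminal alkyne, C3 triple-bonded to C4, with the hydrogen on C4 and the varied group on C3. Right-hand side: one neutral five-membered ring, its atoms in the order C3, C8, N9, S7, C4 and back to C3. New on that side are two bonds, C8-C3 and S7-C4. Nothing breaks as drawn: C8-N9 and C3-C4, triple on the left, are ring bonds on the right and no longer triple, and the formal charges on N9 and S7 are gone.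

Now the varied group. It sits directly on C3 on both sides, an atom that carries one of the new bonds. In the methoxymethyl member the attached atom is a methylene carbon, which bears the methoxy oxygen. In the 2-thienyl member the attached atom is a ring carbon of a second five-membered ring, next to that ring's sulfur. On the right-hand side C3 is bonded to C8 and to C4, so the group stands next to both.

Reactants and products keep the structures optimised at B3LYP-D3(BJ)/def2-SVP, at whichever level their energy is computed; only the level changes; the reaction energies stay electronic and in the gas phase; reaction energies are ranked with their signs, the more negative being the lower, and not ranked at 1.0 kcal/mol or less apart; one definition serves both members: right-hand side less left-hand side, taken between the separate, relaxed molecules of the two sides.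

Taken at B3LYP-D3(BJ)/def2-SVP, the reaction energy is -81.6 kcal/mol in the methoxymethyl member's case and -76.9 kcal/mol in the 2-thienyl member's; the two differ by 4.7 kcal/mol, with the methoxymethyl member the lower.

At B3LYP-D3(BJ)/def2-TZVP the reaction energy of the methoxymethyl member is -77.6 kcal/mol and that of the 2-thienyl member -74.3 kcal/mol; the difference comes to 3.3 kcal/mol, and the lower value belongs to the methoxymethyl member.

Subtracting the methoxymethyl member's reaction energy from the 2-thienyl member's gives the energy of a formal exchange: the 2-thienyl member's reaction forwards, the methoxymethyl member's backwards.

The step from B3LYP-D3(BJ)/def2-SVP to B3LYP-D3(BJ)/def2-TZVP changes the reaction energy of the methoxymethyl member by +4.0 kcal/mol and that of the 2-thienyl member by +2.6 kcal/mol; with its sign, the difference is +4.7 kcal/mol before and +3.3 kcal/mol after the change, 1.4 kcal/mol apart.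

From 325 reactions of this class 434 pairs were formed and counted: the median sizes are 2.8 kcal/mol for the shift of a reaction energy and 0.3 kcal/mol for the change of a difference; in eight pairs out of ten the change stays at 0.8 kcal/mol or less; of 229 pairs with a lower member at B3LYP-D3(BJ)/def2-SVP, that member is still the lower at B3LYP-D3(BJ)/def2-TZVP in 213, the other one in none, and the call is too close in 16; this pair was itself counted for the class.

Looking ahead to the next pair of this class, the difference at B3LYP-D3(BJ)/def2-SVP is kept as the estimate at B3LYP-D3(BJ)/def2-TZVP, with 0.8 kcal/mol either way covering eight cases out of ten; the ranking is kept in 213 of 229 ranked pairs; a difference changes by 0.3 kcal/mol in the median, a reaction energy on its own shifts by 2.8 kcal/mol: at least twice as much; the counts compare one setting with the other and give no verdict on either level.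

This pair: a change of 1.4 kcal/mol in the difference, outside the 0.8 kcal/mol that covers eight pairs in ten; the ranking is the same both times: the methoxymethyl member lies lower at B3LYP-D3(BJ)/def2-SVP and at B3LYP-D3(BJ)/def2-TZVP.

How often such an estimate holds was counted on some computed cases of the class; for further cases it may hold less often.

B3LYP-D3(BJ)/def2-TZVP puts the reaction energies too high: on the same geometries ωB97M-V/def2-TZVP gives -87.1 kcal/mol for the methoxymethyl member and -84.8 kcal/mol for the 2-thienyl member.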